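The groups at the reacting atoms can be read off the reaction as drawn, `CC(=O)OC[C@@:6]1(C(F)(F)F)[CH2:3][C:9](=O)[O:2]1>>CC(=O)OC[C:6](C(F)(F)F)=[CH2:3].O=[C:9]=[O:2]`. As drawn, from left to right, this step is a loss of carbon dioxide from a beta-lactone ([2+2] cycloreversion to an alkene). The left side is one molecule, `CC(=O)OC[C@@:6]1(C(F)(F)F)[CH2:3][C:9](=O)[O:2]1`, whose four-membered ring is a lactone. In this lactone, C6 carries a trifluoromethyl group and an acetoxymethyl group, and it is a stereocentre as drawn. C3 is a methylene carbon with two hydrogens. C9 is the carbonyl carbon of the lactone, and O2 is the ring oxygen of the ester. The right side is two separate molecules. One is `[CH2:3]=[C:6](COC(C)=O)C(F)(F)F`, an acetate ester that carries an alkene, with C3 as the methylene end and C6 as the other alkene carbon. The other is carbon dioxide, `O=[C:9]=[O:2]`, which holds C9, O2 and the carbonyl oxygen of the lactone. Two bonds break: C3-C9 and C6-O2. These two stand opposite each other in the ring, and the ring is gone on the product side. C3-C6, a single bond on the left, rises to a double bond in the alkene. O2-C9, a single bond on the left, rises to a double bond in the carbon dioxide. C6 is a stereocentre on the left and an alkene carbon on the right. In this class one molecule becomes two; a reaction energy here is the product side's energy less the reactant side's, taken between the separate, relaxed molecules of the two sides; geometries, harmonic frequencies and energies are all computed at B3LYP-D3(BJ)/def2-SVP in the gas phase. This step's reaction energy is -8.1 kcal/mol in electronic energy and -10.7 kcal/mol with zero-point energy: a correction of -2.6 kcal/mol. Every vibration keeps some energy even at absolute zero, its zero-point energy; one molecule ends as two, so some vibrations have turned into free motion, and the product side holds less zero-point energy. Over 8,144 computed steps of every class in which one molecule becomes two (up to 24 non-hydrogen atoms), the middle one of the corrections is -3.8 kcal/mol; four in five stay between -5.0 kcal/mol and -2.4 kcal/mol; a step of an unknown class can go by this: take 3.8 kcal/mol off its electronic reaction energy, give or take 1.4 kcal/mol. Within the class, over 172 counted steps, the correction has its median at -2.6 kcal/mol; -3.2 kcal/mol to -2.3 kcal/mol holds four of five; the step told here stands inside that range. To estimate the reaction energy with zero-point energy of a further step of this class, take 2.6 kcal/mol off its electronic reaction energy and allow 0.6 kcal/mol, that range's farthest reach from its median; a margin here is on the correction alone, not on the reaction energy's own accuracy. For this step the coarser estimate is -11.9 kcal/mol, the computed value -10.7 kcal/mol: 1.2 kcal/mol away, inside the coarser rule's margin of 1.4 kcal/mol. The class's rule on this step: -8.1 kcal/mol less 2.6 kcal/mol gives -10.7 kcal/mol, which is the computed value to the tenth; on this step the class's rule is the closer of the two.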